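`C[C:1]1=[CH:4][CH2:10][CH:7]=[C:3](c2cc(F)cc(F)c2)[CH2:5]1`

A methyl group on C1 and a phenyl ring bearing fluorine at both meta positions on C3 flank the ring carbon C5 in the reaction `C[C:1]1=[CH:4][CH2:10][CH:7]=[C:3](c2cc(F)cc(F)c2)[CH2:5]1>>C[c:1]1[cH:4][cH:10][cH:7][c:3](-c2cc(F)cc(F)c2)[cH:5]1.[H][H]`. The step drawn here, read from left to right, is a loss of dihydrogen from a cyclohexa-1,4-diene to an arene. The reactant, `C[C:1]1=[CH:4][CH2:10][CH:7]=[C:3](c2cc(F)cc(F)c2)[CH2:5]1`, has a ring of six carbons. C5 is a methylene carbon that joins C1 to C3. Across the ring stands C10, a second methylene carbon, which joins C4 to C7; C4 and C7 each carry one hydrogen. Among the hydrogens of the two methylene carbons, H10 sits on C10 and H5 on C5. The product side holds two molecules. One is `C[c:1]1[cH:4][cH:10][cH:7][c:3](-c2cc(F)cc(F)c2)[cH:5]1`, an arene whose ring carries the methyl group and the difluorophenyl ring in a meta relation, with the ring carbon C5 between them. The other is `[H][H]`, dihydrogen, whose two atoms are H10 and H5. The bond H10-H5 forms and is the one new sigma bond of the step. The bonds H10-C10 and C5-H5 break. C10 and C5 each bear two hydrogens in the reactant and one in the product. C10-C4, C10-C7, C1-C5 and C5-C3 are drawn single in the reactant and lie in the arene ring of the product, where each gains double-bond character. C4-C1 and C3-C7 are drawn double in the reactant and are bonds of that same arene ring in the product. A reaction energy is the difference between the separate, relaxed molecules of the two sides; electronic energies in the gas phase are used throughout; the geometries come from B3LYP-D3(BJ)/def2-SVP and stay the same at both levels. For this step the calculation gives a reaction energy of -0.1 kcal/mol at B3LYP-D3(BJ)/def2-SVP and of -2.2 kcal/mol at B3LYP-D3(BJ)/def2-TZVP; the shift is -2.1 kcal/mol. Over 117 counted steps of this class, the median shift is -1.9 kcal/mol and eight of ten fall between -2.1 kcal/mol and -1.6 kcal/mol; this step is among those counted and lies at the lower end of that span. On a further step of the class, take 1.9 kcal/mol off the value at B3LYP-D3(BJ)/def2-SVP, and the result estimates its reaction energy at B3LYP-D3(BJ)/def2-TZVP, allowing 0.3 kcal/mol, that span's farthest reach from its median; the margin tells how well the one level can stand in for the other in this class, not how accurate either is. Applied to this step, the rule turns -0.1 kcal/mol into -2.0 kcal/mol (less 1.9 kcal/mol), against -2.2 kcal/mol at B3LYP-D3(BJ)/def2-TZVP; the difference, 0.2 kcal/mol, is inside the margin. On the same geometries the more reliable ωB97M-V/def2-TZVP gives this step a reaction energy of +2.2 kcal/mol. In electronic energy the step is therefore uphill, not downhill.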